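The forecaster's first thought went to the bridge in this step: `O=[C:1]1[O:5][C@H:10]2[CH:3]=[CH:8][C@:6]1(Cl)[CH:2]=[C:9]2C1CC1>>O=[C:1]=[O:5].Cl[c:6]1[cH:8][cH:3][cH:10][c:9](C2CC2)[cH:2]1`.

As drawn, from left to right, this step is a retro-Diels-Alder loss of carbon dioxide from the bicyclic adduct of a 2-pyrone and an alkyne.

What has to be known before anything else? Which atom is joined to which. The six-membered carbocycle runs through C6, C8, C3, C10, C9 and C2, and it is drawn with two double bonds, C8-C3 and C2-C9. Across this ring, C6 and C10 are linked by a bridge of two atoms, C1 and O5. C1 carries a doubly bonded oxygen and is joined to O5, so the bridge is a cyclic ester link. C6 has four neighbours: C1, C2, C8 and the chlorine. C10 also has four: O5, C3, C9 and a hydrogen. The cyclopropyl group stands on C9. Two bonds break, C6-C1 and C10-O5, and the bridge leaves as `O=C=O`. What stays behind is the benzene ring of `Cl[c:6]1[cH:8][cH:3][cH:10][c:9](C2CC2)[cH:2]1`. Both C6 and C9 are bound to C2, so the chlorine and the cyclopropyl group end up with one ring carbon between them.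

What can be said from the drawing alone? The forecaster reasoned that the new benzene ring would supply a very large driving force. It concluded that the products should lie far beneath the reactant. The forecaster argued that so strongly downhill a fragmentation would have an early transition state, one resembling the reactant. At that point both breaking bonds were expected to be stretched but not yet far apart, and the forecaster judged that each length could be estimated. The forecaster thought the cyclopropyl group should feed developing cationic character at C10 and lower the barrier a little, but its premise is probably mistaken: conjugation would spread that charge to C2 and C8, not to C9, where the group stands. It reasoned its way to a figure for the barrier as well.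

Each of these claims now needs its number, and each number needs a convention. Unless something else is named, an energy here is an electronic energy at ωB97M-V/def2-TZVP on geometries from B3LYP-D3(BJ)/def2-SVP in the gas phase, and a barrier is counted from the reactant at its lowest located minimum.

What is the energy balance between the two sides? The calculation arrives at a reaction energy in electronic energy between the separate, relaxed molecules of the two sides at ωB97M-V/def2-TZVP//B3LYP-D3(BJ)/def2-SVP in the gas phase that comes to -46.8 kcal/mol.

And how high is the climb on the way there? The computed path has a barrier of 19.6 kcal/mol in electronic energy above the reactant at its lowest located minimum at ωB97M-V/def2-TZVP//B3LYP-D3(BJ)/def2-SVP in the gas phase. The blind forecast of 27.0 kcal/mol for the barrier in electronic energy above the reactant at its lowest located minimum at ωB97M-V/def2-TZVP//B3LYP-D3(BJ)/def2-SVP in the gas phase came out 7.4 kcal/mol too high.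

Energies alone leave the geometry open, so the next question is how long the two breaking bonds are at the saddle point. The optimised path opens with a C6-C1 distance of 1.57 Å at the reactant end of the path and comes to a C6-C1 distance of 1.82 Å at the transition state. The forecast of 2.05 Å for C6-C1 came out 0.23 Å too long.

The second breaking bond needs the same check. Its path opens with a C10-O5 distance of 1.46 Å at the reactant end of the path and comes to a C10-O5 distance of 1.88 Å at the transition state. The forecast of 2.12 Å for C10-O5 came out 0.24 Å too long.

A distance still leaves open how much of each bond remains, and that calls for another measure. Bond orders are Wiberg bond orders in the IAO basis and charges are IAO charges, at B3LYP-D3(BJ)/def2-SVP. The saddle point carries a C6-C1 bond order of 0.58 at the transition state and a C10-O5 bond order of 0.48.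

What is happening elsewhere in the molecule at that moment? Around the carbocycle stand a C6-C8 bond order of 1.10, a C6-C2 bond order of 1.09 and a C3-C10 bond order of 1.17. The same structure has a C10-C9 bond order of 1.12, alongside a C8-C3 bond order of 1.70 and a C2-C9 bond order of 1.66. Inside the departing bridge there is an O5-C1 bond order of 1.40.

One question remains: where on the path does this structure stand? Along the path the bonds change in one stage. C6-C1 has covered 33% of the way to its product bond order at the transition state, and C10-O5 has covered 47% of the way to its product bond order. On average the two breaking bonds stand at 40% of their change in bond order, and the structure has a synchronicity of 0.83 at the transition state. The blind forecast that the transition state would be early does not hold: this is a central transition state.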